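I take the step as drawn: `CCOC(=O)C[C@:7]1([F:9])[N:3]=[N:8]1>>CCOC(=O)C[C:7][F:9].[N:3]#[N:8]`. C7-N3 and C7-N8 have to break, and the drawing shows no new bond between any two atoms. As drawn, from left to right, this step is a loss of dinitrogen from a diazirine to a carbene.

Now I look at what sits around the reacting atoms. C7, N3 and N8 make a three-membered ring. N3-N8 is drawn double inside that ring and triple in the departing molecule. C7 also carries F9 and a methylene group, and that methylene group leads on to the ethyl ester. Both of these stay on C7 in the product, which leaves C7 with two neighbours.

My open questions are plain. Do the two ring bonds go in one event or in separate stages? How long are they at the saddle point? What do the nitrogen pair and F9 show there? How high is the climb, and where does the step end?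

I take the shape of the path now. Along the path the bonds change in one stage.

Next comes the geometry. The ring of the reactant has C7-N3 at 1.43 Å at the reactant end of the path and C7-N8 at 1.44 Å. The saddle point has C7-N3 at 2.02 Å and C7-N8 at 1.72 Å at the transition state, and I check its character: it carries a single imaginary frequency of 519i cm-1.

Now I want to know how far each bond has travelled. Charges are IAO charges and bond orders are Wiberg bond orders in the IAO basis, at B3LYP-D3(BJ)/def2-SVP. I write down the two ring bonds: a C7-N3 bond order of 0.54 at the transition state and a C7-N8 bond order of 0.68. In terms of progress, C7-N3 has made 44% of its change in bond order, and C7-N8 has made 30% of its change in bond order. I turn to the bonds that stay, and the saddle point has an N3-N8 bond order of 2.35 and a C7-F9 bond order of 1.05.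

What does the ring carbon do with its charge? The reactant has C7 with a charge of 0.43 e at the reactant end of the path, and the saddle point has C7 with a charge of 0.24 e at the transition state.

Where does this point lie between reactant and product? I settle that now. This is an early transition state.

Only here do I need an energy. Here the level is PBE0-D3(BJ)/def2-SVP//B3LYP-D3(BJ)/def2-SVP in the gas phase, energies are told in electronic energy and a barrier is measured from the minimum at the reactant end of the path, save where something else is named. The calculation gives a barrier that comes to 41.5 kcal/mol above the minimum at the reactant end of the path, in electronic energy at PBE0-D3(BJ)/def2-SVP//B3LYP-D3(BJ)/def2-SVP in the gas phase.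

How much does that height depend on the method? I line up the functionals and basis sets. On the geometries optimised at B3LYP-D3(BJ)/def2-SVP, the saddle point's and those of the minima on both sides, the barrier in electronic energy above the minimum at the reactant end of the path in the gas phase comes to 35.1 kcal/mol at B3LYP-D3(BJ)/def2-SVP, 33.2 kcal/mol at B3LYP/6-31G(d), 31.1 kcal/mol at B3LYP-D3(BJ)/def2-TZVP, 38.8 kcal/mol at ωB97X-D/6-311+G(d,p) and 41.5 kcal/mol at PBE0-D3(BJ)/def2-SVP.

My last question is where the step ends. The path closes with a 19.4 kcal/mol reaction energy between the minima at the two ends of the path, in electronic energy at PBE0-D3(BJ)/def2-SVP//B3LYP-D3(BJ)/def2-SVP in the gas phase. On the same geometries the more reliable ωB97M-V/def2-TZVP gives this step a reaction energy of +5.2 kcal/mol. ωB97M-V/def2-TZVP also gives this step a barrier of 36.5 kcal/mol, though there it is not clearly the better level.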